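At the reactant end of the path, every bond still stands as drawn on the left of this reaction: `N#Cc1ccc([C:6](=[O:7])/[CH:2]=[CH:8]\[O:4][SiH3:5])cc1>>N#Cc1ccc(/[C:6]([O:7][SiH3:5])=[CH:2]/[CH:8]=[O:4])cc1`. The step drawn here, read from left to right, is a 1,5-shift of a silyl group between the two oxygens of a silyl enol ether of a 1,3-dicarbonyl compound. Five atoms run in a chain through the reactant, from O7 through C6, C2 and C8 to O4. O7 is a ketone oxygen, joined to C6 by a double bond. C6 also carries a para-cyanophenyl group, and the cyano group stands para to C6 on the benzene ring. C6 is joined to C2 by a single bond, and C2 is joined to C8 by a double bond. C2 and C8 each carry one hydrogen atom, and C6 and O4 stand cis across the C2-C8 double bond as drawn. O4 is joined to C8 by a single bond and carries the silyl group, whose silicon atom Si5 bears three hydrogen atoms and no other substituent. At this end of the path, O7 has C6 as its one bonded neighbour. No atom carries a formal charge on either side of the reaction.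

Reading across to the product, one bond forms and one breaks as drawn: O7-Si5 forms and O4-Si5 breaks. Si5 is the atom that moves, from O4 to O7, and it takes its three hydrogen atoms along. The sequence of the carbon atoms stays as it is, and no carbon-carbon bond forms or breaks. The drawing of the chain changes as well: O7-C6 drops to a single bond, C6-C2 rises to a double bond, C2-C8 drops to a single bond and C8-O4 rises to a double bond. The product is thus an aldehyde at C8, with O4 as its carbonyl oxygen and one hydrogen atom on C8. C6 now bears the silyl group through O7, beside the para-cyanophenyl group, and O7 and C8 stand cis across the C6-C2 double bond as drawn. The groups on the carbon atoms stay in place through the step. The two oxygens therefore differ in their neighbours: O7 sits on the carbon that bears the para-cyanophenyl group, and O4 sits on the carbon that bears a hydrogen atom.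

A bond's progress is the share made of its change in Wiberg bond order from end to end of the path; the energies, electronic, in the gas phase, at B3LYP-D3(BJ)/def2-SVP, count from the minimum at the reactant end of the path. 5.8 kcal/mol is the barrier, +0.9 kcal/mol the reaction energy. The saddle point in numbers: O7-Si5 1.91 Å (bond order 0.46) and O4-Si5 1.90 Å (bond order 0.47). 50%: so far, on the mean, the two forming and breaking bonds have come at the saddle point; over 49 steps of the class, computed alike, the median is 50%, and the middle eight tenths run from 49% to 50%: this step lies at the upper edge of that span, within a point of its end. Of these steps the half with a reaction energy of +0.7 kcal/mol or under has its saddle points at a median of 50%, the other half at 50%: within a point of each other: in this class the two halves do not part; this step is of the more uphill half. Three classes, computed alike and ordered by their median reaction energies, each with that median and, behind it, the median of how far the bonds have come at its saddle points: a 1,3-dipolar cycloaddition of an azomethine imine to an alkyne, 58 steps: -58.4 kcal/mol, 24%; a 1,3-dipolar cycloaddition of a nitrone to an imine, 72 steps: -11.8 kcal/mol, 44%; this step's class, 49 steps: +0.7 kcal/mol, 50%. A next step of this step's class has one point to allow for around the class's median: eight of ten or more of its steps keep within that.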